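A: The forecaster's first thought went to this drawing: `O=[C:6]1[CH2:7][C:2](C2CCC2)=[C:8](Cl)[CH2:5][O:1]1>>O=[C:6]=[O:1].Cl[C:8]([C:2](C1CCC1)=[CH2:7])=[CH2:5]`. It thought the six-membered lactone ring should fall apart in a single event.

B: Give the step its name before we go on.

A: The step drawn here, read from left to right, is a retro-hetero-Diels-Alder loss of carbon dioxide from a 3,6-dihydro-2-pyranone to a diene.

B: Then read the structure for me, atom by atom.

A: The ring runs O1, C6, C7, C2, C8, C5 and back to O1. C6 carries the carbonyl oxygen, C2 carries the cyclobutyl group, and C8 carries the chlorine. C7-C6 and C5-O1 break. C6 and O1 leave as carbon dioxide, while C5, C8, C2 and C7 remain as the diene.

B: What did the forecaster make of those two breaking bonds?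

A: The forecaster reasoned that both would break within one transition state, though to different degrees. It expected a stretched C5-O1 to put carboxylate-like character on the departing fragment and allylic cation character across C5, C8 and C2. The forecaster thought the chlorine and the cyclobutyl group should support that positive character, though it was probably mistaken about the chlorine, which sits on the middle carbon of the allyl unit and mainly withdraws electron density there. The forecaster judged that C7-C6 had no comparable push. It guessed a length for each bond, with the carbon-oxygen distance the greater of the two.

B: And the height of the climb, and the position of the saddle point?

A: The forecaster reasoned that the two bonds would be lost before the new double bonds were complete. It expected the stable triatomic product to help, and it expected the substituents to lower the barrier. The forecaster pictured a mildly downhill reaction with both bonds roughly half broken, which should place the transition state near the middle of the path.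

B: Now the calculation. Begin with the carbon-carbon bond.

A: The computed path runs from C7-C6 measuring 1.52 Å at the reactant end of the path to C7-C6 measuring 1.74 Å at the transition state. The forecast of 2.05 Å for C7-C6 came out 0.31 Å too long.

B: And the carbon-oxygen bond?

A: Here the optimised structures give C5-O1 measuring 1.42 Å at the reactant end of the path, and then C5-O1 measuring 2.20 Å at the transition state. The forecast of 2.25 Å for C5-O1 came out 0.05 Å too long, which counts as a hit.

B: How far have the bonds come at that point?

A: By bond order is meant the Wiberg bond order in the IAO basis, by charge the IAO charge, at B3LYP-D3(BJ)/def2-SVP. The two breaking bonds stand at C7-C6 with a bond order of 0.65 at the transition state and C5-O1 with a bond order of 0.28. The carbons of the diene show C7-C2 with a bond order of 1.25, C8-C5 with a bond order of 1.51 and C2-C8 with a bond order of 1.33. In the departing fragment there is O1-C6 with a bond order of 1.51. C7-C6 has covered 33% of the way to its product bond order, and C5-O1 has covered 71% of the way to its product bond order. On average the two breaking bonds stand at 52% of their change in bond order, and the calculation assigns a synchronicity of 0.64 at the transition state. The blind forecast that the transition state would be central holds: this is a central transition state.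

B: What about the sequence along the path?

A: Along the path the bonds change in one stage, and along the path C7-C6 lags behind C5-O1.

B: That leaves the energies. What is the convention for them?

A: Energies are given in electronic energy at ωB97M-V/def2-TZVP//B3LYP-D3(BJ)/def2-SVP in the gas phase, unless something else is named, and a barrier is counted from the reactant at its lowest located minimum. For the step as a whole, the calculation gives a reaction energy in electronic energy between the separate, relaxed molecules of the two sides at ωB97M-V/def2-TZVP//B3LYP-D3(BJ)/def2-SVP in the gas phase that comes to 2.5 kcal/mol.

B: How high is the climb?

A: The computed climb is a barrier in electronic energy above the reactant at its lowest located minimum at ωB97M-V/def2-TZVP//B3LYP-D3(BJ)/def2-SVP in the gas phase that comes to 45.4 kcal/mol. The blind forecast of 38.0 kcal/mol for the barrier in electronic energy above the reactant at its lowest located minimum at ωB97M-V/def2-TZVP//B3LYP-D3(BJ)/def2-SVP in the gas phase came out 7.4 kcal/mol too low.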